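`COC[C:8]#[N+:6][CH-:5][C:7]1=[C:3]([CH3:2])CCCC1`

C8, the nitrile carbon of `COC[C:8]#[N+:6][CH-:5][C:7]1=[C:3]([CH3:2])CCCC1`, carries a methoxymethyl group and is bonded to the formally positive nitrogen N6. N6 is bonded to C5, the formally negative carbon, which bears one hydrogen and is joined to the ring at C7. C7 and C3 are the two alkene carbons of a six-membered carbocycle, whose other four atoms are methylene groups. C3 carries the methyl carbon C2, and H2 is one of the three hydrogens on C2.

Where does H2 go? The reaction as drawn is `COC[C:8]#[N+:6][CH-:5][C:7]1=[C:3]([CH3:2])CCCC1>>COC/[CH:8]=[N:6]/[CH:5]=[C:7]1/CCCC[C:3]1=[CH2:2]`. As drawn, from left to right, this step is a [1,6] shift of hydrogen from a methyl group, cis to the dipole on the far carbon of the vinyl group, to the nitrile carbon of a C-vinyl nitrile ylide, giving a 2-azatriene. The H2-C8 bond forms and the H2-C2 bond breaks.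

What becomes of the carbon chain from C2 to C5? C2-C3 rises to a double bond, C3-C7 drops to a single bond, and C7-C5 rises to a double bond; beyond that chain, N6-C8 drops from a triple to a double bond.

What is new in `[CH2:2]=[C:3]1CCCC/[C:7]1=[CH:5]/[N:6]=[CH:8]/COC`? C2 is now a methylene end on C3, and C8 bears the former H2 beside the methoxymethyl group. The formal charges of N6 and C5 are gone.

The geometries come from B3LYP-D3(BJ)/def2-SVP; the barriers, electronic energies in the gas phase, count from the reactant at its lowest located minimum. The barrier of this step: 13.7 kcal/mol at B3LYP-D3(BJ)/def2-SVP; 16.9 kcal/mol at ωB97M-V/def2-TZVP; the move, +3.2 kcal/mol. In its class 166 steps are computed alike, median move +2.8 kcal/mol; between +2.0 kcal/mol and +3.6 kcal/mol fall eight of ten moves: this step lies inside that span. What carries over to a next step computed alike is the barrier at B3LYP-D3(BJ)/def2-SVP plus the class's median, with an allowance of 0.8 kcal/mol, as an estimate of the barrier at ωB97M-V/def2-TZVP: in the class itself that held for eight of ten or more of the steps. The bare distance between this step's two barriers is 3.2 kcal/mol; adding the median gives 16.5 kcal/mol and leaves 0.4 kcal/mol: within the allowance. This step is one of the 166 steps counted.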